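The bonds to name in `C[N-:1][N+:5]#[C:2]c1ccccc1.C[C:6]#[C:3]C(F)(F)F>>C[n:1]1[n:5][c:2](-c2ccccc2)[c:3](C(F)(F)F)[c:6]1C` are C2-C3 and N1-C6. Both form. No bond is drawn as breaking outright: C2-N5 is drawn triple on the left and stands in a ring on the right, and C3-C6 is drawn the same way.

Which atoms carry what? On the left, N1 bears a methyl group and the negative formal charge, N5 bears the positive formal charge, and C2 bears the phenyl group. In the other partner, C3 bears the trifluoromethyl group and C6 a methyl group. N1 is already bonded to N5, and N5 to C2, so the two new bonds close a ring.

The product `Cc1c(C(F)(F)F)c(-c2ccccc2)nn1C` holds a five-membered ring with two adjacent nitrogen atoms.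

As drawn, from left to right, this step is a 1,3-dipolar cycloaddition of a nitrile imine to an alkyne.

How high is the barrier on the way to that ring, and from what point is it counted? Any answer needs a convention: the level is ωB97M-V/def2-TZVP//B3LYP-D3(BJ)/def2-SVP in the gas phase and the energies are given in electronic energy, unless something else is named; a barrier is counted from the complex of the two partners. The climb to the saddle point comes out as an 8.8 kcal/mol barrier in electronic energy above the complex of the two partners at ωB97M-V/def2-TZVP//B3LYP-D3(BJ)/def2-SVP in the gas phase.

Does that figure stay put when the same structures are treated at other levels? Set side by side, on the geometries optimised at B3LYP-D3(BJ)/def2-SVP, the saddle point's and those of the minima on both sides, the barrier in electronic energy above the complex of the two partners in the gas phase comes to 8.2 kcal/mol at B3LYP-D3(BJ)/def2-SVP, 8.5 kcal/mol at B3LYP-D3(BJ)/def2-TZVP, 10.5 kcal/mol at M06-2X/def2-TZVP, 9.8 kcal/mol at ωB97X-D/6-311+G(d,p) and 8.8 kcal/mol at ωB97M-V/def2-TZVP.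

What does each of these come to against the level of the geometry itself? Take the comparisons one at a time. For the first, in electronic energy in the gas phase, the change from B3LYP-D3(BJ)/def2-SVP to B3LYP-D3(BJ)/def2-TZVP//B3LYP-D3(BJ)/def2-SVP moves the barrier, counted from the complex of the two partners, by 0.3 kcal/mol, which counts as about the same. For the second, in electronic energy in the gas phase, the change from B3LYP-D3(BJ)/def2-SVP to M06-2X/def2-TZVP//B3LYP-D3(BJ)/def2-SVP raises the barrier, counted from the complex of the two partners, by 2.3 kcal/mol. For the third, in electronic energy in the gas phase, the change from B3LYP-D3(BJ)/def2-SVP to ωB97X-D/6-311+G(d,p)//B3LYP-D3(BJ)/def2-SVP raises the barrier, counted from the complex of the two partners, by 1.6 kcal/mol.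

Where does the step lead, once the ring has closed?

The step has a -111.6 kcal/mol reaction energy in electronic energy between the minima at the two ends of the path at ωB97M-V/def2-TZVP//B3LYP-D3(BJ)/def2-SVP in the gas phase.

The calculation also shows a -106.2 kcal/mol reaction energy in electronic energy between the minima at the two ends of the path at B3LYP-D3(BJ)/def2-SVP in the gas phase.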